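Student: Can you take me through this step atom by atom, beginning with what each partner brings to it?

Tutor: Gladly, and the drawing comes before anything else: `[CH:7]#[N+:3][S-:8].C[C:2](C)=[N:9]CC#N>>C[C:2]1(C)[CH:7]=[N:3][S:8][N:9]1CC#N`. One molecule on the left is an unbranched chain of three heavy atoms: C7 bears one hydrogen and a triple bond to N3, N3 carries the formal positive charge, and the terminal S8 carries the formal negative charge. In the other molecule, C2 bears two methyl groups and a double bond to N9, and N9 bears a methylene group that ends in a cyano group.

As drawn, from left to right, this step is a 1,3-dipolar cycloaddition of a nitrile sulfide to an imine. This way round is one of two ways in which these two partners could add; calculation alone does not settle which way such partners take in an experiment.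

The right side holds one molecule, a five-membered ring of two carbons, two nitrogens and one sulfur, with no formal charges on it. Two bonds form and none breaks: C7-C2 joins the two carbon atoms, and S8-N9 joins the sulfur to the imine nitrogen. C7-N3 drops to a double bond, and C2-N9 drops to a single bond. Bonded to C2, S8 and the methylene carbon, N9 has three single bonds in the product.

By reaction energy is meant the difference between the separate, relaxed molecules of the two sides; all energies are electronic energies in the gas phase; the geometries come from B3LYP-D3(BJ)/def2-SVP and stay the same at both levels. This step's reaction energy reads -28.2 kcal/mol at B3LYP-D3(BJ)/def2-SVP and -36.0 kcal/mol at ωB97M-V/def2-TZVP: the reaction energy shifts by -7.8 kcal/mol. Within the class, over 69 counted steps, the same change of level shifts the reaction energy by -5.4 kcal/mol in the median, by -6.8 kcal/mol to -4.4 kcal/mol in eight of ten; not among those counted, this step lies under that span. For a further step in this class, its reaction energy at B3LYP-D3(BJ)/def2-SVP less 5.4 kcal/mol stands for the one at ωB97M-V/def2-TZVP, allowing 1.4 kcal/mol (how far the span above reaches from its median); that margin is on the change of level alone. For this step the rule yields -28.2 kcal/mol less 5.4 kcal/mol, that is -33.6 kcal/mol; the value computed at ωB97M-V/def2-TZVP is -36.0 kcal/mol, 2.4 kcal/mol away, outside the margin.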